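Start with the groups, read straight off the drawing: `C[C+]([CH:6]=[CH2:8])[C:7](C)=[CH2:1]>>CC1=[C:7](C)[CH2:1][CH2:8][CH+:6]1`. On the left stands the cation `C[C+]([CH:6]=[CH2:8])[C:7](C)=[CH2:1]`. What sits at the two ends of its chain? C8 is a methylene end, and C1 is a methylene end too: each carries two hydrogens and a double bond to its neighbour. And those neighbours? Here the two sides differ. C6, next to C8, bears one hydrogen. C7, next to C1, bears a methyl group. Between C6 and C7 stands the carbon with the formal positive charge; it has no label, and it bears a methyl group of its own. Now walk along the chain: C8, C6, the charged carbon, C7, C1. That makes five carbons, with one double bond on each side of the charged carbon.

As drawn, from left to right, this step is a 4 pi electrocyclic ring closure of a pentadienyl cation.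

So what changes between the structures? Take the new bond: C8-C1 forms, and the chain closes on itself. Which bonds pay for it? C8-C6 drops to a single bond, and C7-C1 drops to a single bond. No bond breaks outright in this step. The product `CC1=C(C)CC[CH+]1` holds a five-membered ring. Walk round it with the labels in hand: `CC1=[C:7](C)[CH2:1][CH2:8][CH+:6]1` takes you from C8 to C1, then to C7, then to the carbon that bore the charge, then to C6, and back to C8.

Where has the charge gone? As drawn, it now stands on C6, which keeps its one hydrogen and sits next to C8. The carbon that carried the charge in the reactant is now joined to C7 by a double bond, and each of these two carbons still bears its methyl group. What do C8 and C1 look like now? Each is a methylene group of the ring, with its two hydrogens, and each is bonded to the other. In the product, then, the two methyl groups stand on the two carbons of the ring double bond, and the new bond lies on the opposite side of the ring, between two carbons that bear hydrogens and nothing else.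

At B3LYP-D3(BJ)/def2-SVP in the gas phase: electronic energies, counted from the minimum at the reactant end of the path; a bond's progress is the share made of its change in Wiberg bond order between the path's two ends. The barrier comes to 5.1 kcal/mol, the reaction energy to -28.3 kcal/mol. The saddle point in numbers: C8-C1 2.32 Å (bond order 0.34). At the saddle point the forming bond has come 27% of its way; its class, 180 steps computed alike, has a median of 29%, with eight of ten from 21% to 43%: this step lies inside that span. Of these steps the half with a reaction energy of -21.1 kcal/mol or under has its saddle points at a median of 25%, the other half at 38%: in this class the bonds have come less far at the saddle points of the more downhill steps; this step is of the more downhill half. Three classes, computed alike and ordered by their median reaction energies, each with that median and, behind it, the median of how far the bonds have come at its saddle points: 32 steps of the kind a 1,3-dipolar cycloaddition of a nitrile ylide to a nitrile: -57.0 kcal/mol, 23%; this step's own class, 180 steps: -21.1 kcal/mol, 29%; 495 steps of the kind a cheletropic loss of sulfur dioxide from a 3-sulfolene to a diene: +1.0 kcal/mol, 54%. Within 14 points of the median of this step's class: there lie eight of ten or more of its steps, and so much a next step of the class has to allow for; less far the more downhill that next step is. At the more reliable ωB97M-V/def2-TZVP the median reaction energy for the cheletropic loss of sulfur dioxide from a 3-sulfolene to a diene would be about +14 kcal/mol in place of +1.0 kcal/mol.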